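The question is this: for the step `C[CH:9](C)[N@H+:4](N)/C=[C-:8]/N>>C[CH:9](C)/[C:8](N)=C\[NH:4]N`, how high is the barrier at each level of theory, and what reaction energy does each level give?

In the reactant, N4 carries a formal positive charge and four substituents: a hydrogen, an amino group, C9 of an isopropyl group and a vinyl carbon. That vinyl carbon bears one hydrogen and is double-bonded to C8. C8 carries a formal negative charge and a second amino group. N4 and C8 are not bonded to each other, and one carbon stands between them. C9 bears two methyl groups and a hydrogen. In the product, C9 sits on C8, N4 keeps its hydrogen and its amino group, and no formal charge remains. Reading the two sides against each other, C9-C8 forms and C9-N4 breaks in the same step, while the carbon-carbon double bond stays in place.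

The saddle point and the minima on both sides were optimised at B3LYP-D3(BJ)/def2-SVP. Then M06-2X/def2-TZVP and ωB97M-V/def2-TZVP were applied as single points on those structures. How high is the barrier at each of the three levels? What reaction energy belongs to each?

What follows is electronic energy at B3LYP-D3(BJ)/def2-SVP in the gas phase wherever nothing else is named, with each barrier counted from the minimum at the reactant end of the path. For the passage of C9 from N4 to C8, the calculation gives a 38.9 kcal/mol barrier in electronic energy above the minimum at the reactant end of the path at B3LYP-D3(BJ)/def2-SVP in the gas phase. The first of the single points yields a 45.8 kcal/mol barrier in electronic energy above the minimum at the reactant end of the path at M06-2X/def2-TZVP//B3LYP-D3(BJ)/def2-SVP in the gas phase. Next comes a 45.3 kcal/mol barrier in electronic energy above the minimum at the reactant end of the path at ωB97M-V/def2-TZVP//B3LYP-D3(BJ)/def2-SVP in the gas phase.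

Now the two ends of the path. The optimised minima are separated by a reaction energy of -55.4 kcal/mol in electronic energy between the minima at the two ends of the path at B3LYP-D3(BJ)/def2-SVP in the gas phase. The first single point gives a reaction energy of -55.4 kcal/mol in electronic energy between the minima at the two ends of the path at M06-2X/def2-TZVP//B3LYP-D3(BJ)/def2-SVP in the gas phase. The second single point gives a reaction energy of -54.8 kcal/mol in electronic energy between the minima at the two ends of the path at ωB97M-V/def2-TZVP//B3LYP-D3(BJ)/def2-SVP in the gas phase.

How far does each single-point barrier lie from the barrier on the level of the geometry? For the first, going from B3LYP-D3(BJ)/def2-SVP to M06-2X/def2-TZVP//B3LYP-D3(BJ)/def2-SVP, in electronic energy in the gas phase, raises the barrier, counted from the minimum at the reactant end of the path, by 7.0 kcal/mol. For the second, going from B3LYP-D3(BJ)/def2-SVP to ωB97M-V/def2-TZVP//B3LYP-D3(BJ)/def2-SVP, in electronic energy in the gas phase, raises the barrier, counted from the minimum at the reactant end of the path, by 6.4 kcal/mol.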